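Start with the four-membered ring of `COc1ccccc1[C@:7]1(C)[CH2:4][N:5](C)[C:6]1=O` and read off what sits on each atom. C7 carries a methyl group and an aryl ring with a methoxy group on the carbon next to the point of attachment. C4 is a methylene carbon. N5 carries a methyl group, and C6 is the carbonyl carbon. What becomes of this ring? Here is the step as drawn: `COc1ccccc1[C@:7]1(C)[CH2:4][N:5](C)[C:6]1=O>>COc1ccccc1[C:7](C)=[CH2:4].C[N:5]=[C:6]=O`. As drawn, from left to right, this step is a [2+2] cycloreversion of a beta-lactam to an alkene and an isocyanate. Now compare the two sides. C7-C6 breaks and C4-N5 breaks. C7-C4 rises to a double bond, and N5-C6 rises to a double bond.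

What do you want to know next? How high does the saddle point stand above the reactant, and how far does that number differ from one level to another? The saddle point and the minima on both sides were optimised at B3LYP-D3(BJ)/def2-SVP, and every other level you meet today is a single point on those geometries. Here the level is B3LYP-D3(BJ)/def2-SVP in the gas phase, energies are told in electronic energy and a barrier is measured from the reactant at its lowest located minimum, save where something else is named. Begin with the geometry's own level, where the calculation finds a barrier of 59.8 kcal/mol at B3LYP-D3(BJ)/def2-SVP in the gas phase, in electronic energy, above the reactant at its lowest located minimum. And the step as a whole? It comes to a 19.6 kcal/mol reaction energy at B3LYP-D3(BJ)/def2-SVP in the gas phase, in electronic energy, between the separate, relaxed molecules of the two sides.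

Now change only the basis set. What do you get for the saddle point? You get a barrier of 54.7 kcal/mol at B3LYP-D3(BJ)/def2-TZVP//B3LYP-D3(BJ)/def2-SVP in the gas phase, in electronic energy, above the reactant at its lowest located minimum. For the two sides of the step, the figure is an 11.9 kcal/mol reaction energy at B3LYP-D3(BJ)/def2-TZVP//B3LYP-D3(BJ)/def2-SVP in the gas phase, in electronic energy, between the separate, relaxed molecules of the two sides. Going from B3LYP-D3(BJ)/def2-SVP to B3LYP-D3(BJ)/def2-TZVP//B3LYP-D3(BJ)/def2-SVP, in electronic energy in the gas phase, lowers the barrier, counted from the reactant at its lowest located minimum, by 5.1 kcal/mol.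

Next, keep that basis set and change the functional. The saddle point now stands at a barrier of 61.5 kcal/mol at ωB97M-V/def2-TZVP//B3LYP-D3(BJ)/def2-SVP in the gas phase, in electronic energy, above the reactant at its lowest located minimum. The two sides are separated by a 19.4 kcal/mol reaction energy at ωB97M-V/def2-TZVP//B3LYP-D3(BJ)/def2-SVP in the gas phase, in electronic energy, between the separate, relaxed molecules of the two sides. Going from B3LYP-D3(BJ)/def2-SVP to ωB97M-V/def2-TZVP//B3LYP-D3(BJ)/def2-SVP, in electronic energy in the gas phase, raises the barrier, counted from the reactant at its lowest located minimum, by 1.7 kcal/mol.

One level remains, with a third functional on the basis set of the geometry's own level. What does it give? The calculation has a barrier of 68.8 kcal/mol at ωB97X-D/def2-SVP//B3LYP-D3(BJ)/def2-SVP in the gas phase, in electronic energy, above the reactant at its lowest located minimum. Between the two sides you read a 25.7 kcal/mol reaction energy at ωB97X-D/def2-SVP//B3LYP-D3(BJ)/def2-SVP in the gas phase, in electronic energy, between the separate, relaxed molecules of the two sides. Going from B3LYP-D3(BJ)/def2-SVP to ωB97X-D/def2-SVP//B3LYP-D3(BJ)/def2-SVP, in electronic energy in the gas phase, raises the barrier, counted from the reactant at its lowest located minimum, by 9.0 kcal/mol.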